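Seeing `[H][H].[H]/N=C(\N)[N:7]=[C:6]=O>>[H]/N=C(\N)[NH:7][CH:6]=O`, the forecaster thought that dihydrogen would add straight across a nitrogen-carbon double bond in one move, unaided. Partner A is `[H][H]`, which bears Ha and Hb, and partner B is `[H]/N=C(\N)[N:7]=[C:6]=O`, which bears C6 and N7. From the drawing alone, C6 sits between N7 and an oxygen, doubly bonded to both, and N7 hangs on a carbon that also carries an amino nitrogen and an imine nitrogen. Ha-Hb breaks, C6-Hb and N7-Ha form, and N7-C6 drops to a single bond, while C6 keeps its oxygen.

The forecaster pictured Ha, Hb, N7 and C6 passing through a four-membered arrangement. It reasoned that Ha would arrive at the lone pair of N7 with some positive character. It expected Hb to reach the electrophilic C6 with hydride character. The forecaster argued that this polarity would help the step along. It also judged that the cost of breaking a strong nonpolar bond with an unfavourable orbital topology would stay in the barrier. The forecaster mistakenly thought that the two nitrogens of the neighbouring group would push electrons onto N7 and make it a better base for Ha; this amidine group, attached through its carbon, in fact draws electrons from N7. On that premise, the same push should make C6 a weaker target for Hb. The forecaster concluded that the net effect of the group would be an easing of the barrier. The forecaster expected a central transition state because two strong bonds to hydrogen would replace what was lost. It reasoned that Ha-Hb would be stretched at that point and that N7-Ha would still be longer than a finished bond.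

Turning to the computed numbers, the level is ωB97M-V/def2-TZVP//B3LYP-D3(BJ)/def2-SVP in the gas phase and the energies are given in electronic energy, unless something else is named; a barrier is counted from the separated molecules. Among the frontier orbitals of the two partners, the gap from the HOMO of partner A to the LUMO of partner B at B3LYP-D3(BJ)/def2-SVP, 11.6 eV, is larger than the gap from the HOMO of partner B to the LUMO of partner A at B3LYP-D3(BJ)/def2-SVP, 8.8 eV. For the whole step the calculation finds a 61.1 kcal/mol barrier in electronic energy above the separated molecules at ωB97M-V/def2-TZVP//B3LYP-D3(BJ)/def2-SVP in the gas phase. The blind forecast of 54.0 kcal/mol for the barrier in electronic energy above the separated molecules at ωB97M-V/def2-TZVP//B3LYP-D3(BJ)/def2-SVP in the gas phase lies 7.1 kcal/mol under the calculated value. The path runs in one stage, and along the path C6-Hb and N7-Ha change together.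

Take the bond that has to go. Dihydrogen begins with Ha-Hb measuring 0.76 Å at the reactant end of the path, and the saddle point shows Ha-Hb measuring 0.99 Å at the transition state. The forecast of 1.05 Å for Ha-Hb is 0.06 Å longer than the calculated value and counts as a hit. On the nitrogen side, the finished bond has N7-Ha measuring 1.02 Å at the product end of the path, set beside N7-Ha measuring 1.41 Å at the transition state. The forecast of 1.35 Å for N7-Ha is 0.06 Å shorter than the calculated value and counts as a hit. The carbon side pairs C6-Hb measuring 1.49 Å with C6-Hb measuring 1.11 Å at the product end of the path.

Charges are IAO charges and bond orders are Wiberg bond orders in the IAO basis, at B3LYP-D3(BJ)/def2-SVP. At the top of the climb the three bonds carry a C6-Hb bond order of 0.38 at the transition state, an N7-Ha bond order of 0.30 and an Ha-Hb bond order of 0.35. Beside these stands an N7-C6 bond order of 1.50. How far has each bond come? Ha-Hb has made 64% of its change in bond order, C6-Hb has made 42% of its change in bond order and N7-Ha has made 35% of its change in bond order. On average the three forming and breaking bonds stand at 47% of their change in bond order. The blind forecast that the transition state would be central holds: the saddle point is central.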